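`COC(=O)c1ccc([C:8]2=[C:7](Cl)[CH2:6][C:9](=[O:4])[CH2:2]2)cc1`

What exactly happens to the bonds of this ring ketone when it gives up carbon monoxide, and how high is the barrier?

Let us begin with what the drawing gives us. The carbonyl carbon C9 carries the oxygen O4 and stands between two methylene groups, C2 and C6. Next to those methylene groups lie the two alkene carbons of the ring: C7 bears a chlorine, and C8 bears a benzene ring whose opposite position holds a methyl ester group. The step as drawn is `COC(=O)c1ccc([C:8]2=[C:7](Cl)[CH2:6][C:9](=[O:4])[CH2:2]2)cc1>>COC(=O)c1ccc([C:8]([C:7](Cl)=[CH2:6])=[CH2:2])cc1.[C-:9]#[O+:4]`. As drawn, from left to right, this step is a cheletropic loss of carbon monoxide from a cyclic ketone to a diene.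

The reactant is a five-membered ring that contains one ketone and one carbon-carbon double bond. Going round it, the atoms run C8, C7, C6, C9, C2 and back to C8. Two bonds break, C6-C9 and C2-C9, and both belong to C9, which leaves the ring with O4 as carbon monoxide. C9-O4, a double bond in the ketone, is a triple bond in that small molecule. C6-C7 rises to a double bond. C8-C2 also rises to a double bond. C7-C8, the double bond of the ring, drops to a single bond. No bond of the ester group or the benzene ring changes, and C2 and C6 keep both their hydrogens. The ring is gone from the organic product, a diene with its chlorine still on C7 and its aryl group still on C8.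

Both barriers are electronic energies in the gas phase, counted from the reactant at its lowest located minimum, on geometries from B3LYP-D3(BJ)/def2-SVP. At B3LYP/def2-SVP this step's barrier is 58.5 kcal/mol, at B3LYP-D3(BJ)/def2-SVP 57.1 kcal/mol: a move by -1.4 kcal/mol. Its class, 378 steps computed alike, has a median of -1.1 kcal/mol for that change, with eight of ten from -1.8 kcal/mol to -0.6 kcal/mol: this step lies inside that span. A next step of this class computed alike: its barrier at B3LYP/def2-SVP plus the class's median, give or take 0.7 kcal/mol, is what to expect at B3LYP-D3(BJ)/def2-SVP: it held in eight of ten or more of these steps. On this step itself 58.5 kcal/mol with the median added gives 57.4 kcal/mol, 0.3 kcal/mol from the 57.1 kcal/mol at B3LYP-D3(BJ)/def2-SVP: within that allowance.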